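Let's start with what you can read off the drawing, the groups on and next to the reacting atoms: `COC(=O)[C:5]1=[C:4](c2cccc(Cl)c2)[C@H:9]2O[C@@H:6]1[CH:8]=[CH:7]2>>COC(=O)[c:5]1[c:4](-c2cccc(Cl)c2)[cH:9]o[cH:6]1.[CH:7]#[CH:8]`. As drawn, from left to right, this step is a retro-Diels-Alder loss of an alkyne from a 7-oxanorbornadiene to a furan.

Where do those groups sit? C5 carries a methyl ester group, joined through its carbonyl carbon, and its neighbour C4 carries a phenyl ring with a chlorine in the meta position. These two carbons share the substituted double bond, C4-C5. C9 and C6 are the bridgeheads: each bears one hydrogen and the bridging oxygen, with C9 joined to C4 and C6 joined to C5. The other double bond, C8-C7, carries one hydrogen on each carbon; C7 is joined to C9, and C8 to C6. Where is the six-membered carbon ring? Read it round: C4, C5, C6, C8, C7, C9. The oxygen spans C6 and C9 across it.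

Which bonds have to change? Two break: C9-C7 and C6-C8. That frees the unsubstituted two-carbon bridge from the molecule. In the part that remains, C4-C5 drops to a single bond, while C9-C4 and C5-C6 each rise to a double bond. In the part that leaves, C8-C7 rises to a triple bond. What leaves? Acetylene, `[CH:7]#[CH:8]`, with one hydrogen on C7 and one on C8. What remains? The furan `COC(=O)[c:5]1[cH:6]o[cH:9][c:4]1-c1cccc(Cl)c1`: the five-membered ring of oxygen, C9, C4, C5 and C6 now stands alone with its two double bonds, hydrogen on C9 and C6, the aryl group on C4 and the ester on C5.

The geometries come from B3LYP-D3(BJ)/def2-SVP; the barriers, electronic energies in the gas phase, count from the reactant at its lowest located minimum. At M06-2X/def2-TZVP this step's barrier is 39.2 kcal/mol, at ωB97M-V/def2-TZVP 42.3 kcal/mol: a move by +3.1 kcal/mol. The class's own record, 153 steps computed alike: a median move of +3.8 kcal/mol, eight of ten from +3.4 kcal/mol to +4.3 kcal/mol: this step lies under the lower end of that span. In eight of ten or more of these steps the class's median, added to the barrier at M06-2X/def2-TZVP, gave the barrier at ωB97M-V/def2-TZVP to within 0.5 kcal/mol: on a next step of the class computed alike allow for that much. This step's own sum, 43.0 kcal/mol, misses its barrier at ωB97M-V/def2-TZVP by 0.7 kcal/mol: more than the allowance.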